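Read from the structures as drawn, the 3-pyridyl member is `FC(F)(F)[C:6]([CH:5]=[CH2:7])=[CH2:3].c1cncc(C[CH:2]=[O:4])c1>>FC(F)(F)[C:6]1=[CH:5][CH2:7][O:4][C@H:2](Cc2cccnc2)[CH2:3]1` and the dimethylcarbamoyl member is `FC(F)(F)[C:6]([CH:5]=[CH2:7])=[CH2:3].CN(C)C(=O)C[CH:2]=[O:4]>>CN(C)C(=O)C[C@@H:2]1[CH2:3][C:6](C(F)(F)F)=[CH:5][CH2:7][O:4]1`. Both start from one diene, whose trifluoromethyl group stands on the inner carbon C6, next to the methylene end C3 and to C5, which carries the other methylene end, C7. The aldehyde carbon C2 carries a methylene carbon, and that methylene carbon carries the varied group. The change therefore sits on the carbon next to a reacting atom, and the diene and the aldehyde function are untouched by it. Two bonds form, C3-C2 and C7-O4, and a six-membered ring closes through O4. In the drawn product, C2-O4, C3-C6 and C5-C7 have each dropped to a single bond, and C6-C5 has risen to a double bond that still bears the trifluoromethyl group on C6. What does exchanging the group do to the barrier? Does C3-C2, the new bond at the carbon next to the change, respond in a different way from C7-O4? Does the charge on the reacting atoms respond? Where does each step end?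

Here the level is ωB97M-V/def2-TZVP//B3LYP-D3(BJ)/def2-SVP in the gas phase, energies are told in electronic energy and a barrier is measured from the separated molecules, save where something else is named. In the calculation, from the dimethylcarbamoyl member to the 3-pyridyl member the barrier in electronic energy above the separated molecules at ωB97M-V/def2-TZVP//B3LYP-D3(BJ)/def2-SVP in the gas phase goes up by 2.1 kcal/mol, from 21.7 kcal/mol to 23.8 kcal/mol.

At each transition state the reacting atoms form a ring of six atoms, and the shape is endo. The two forming bonds come next, with C3-C2 as the bond to ask about at the start, then C7-O4, then the charges on their four atoms. Bond orders are Wiberg bond orders in the IAO basis and charges are IAO charges, at B3LYP-D3(BJ)/def2-SVP. Set side by side, the two members are about the same in the mean share of their change in bond order that the two forming bonds have made, the charge on C3, the charge on C7, the charge on C2, the charge on O4 and the synchronicity, all at the transition state. For the place of the saddle point on the path, the transition state is central in both members.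

The end of the step is the ring product of each member, with the varied group still held through its methylene carbon on C2. For these products, the reaction energy in electronic energy between the separate, relaxed molecules of the two sides at ωB97M-V/def2-TZVP//B3LYP-D3(BJ)/def2-SVP in the gas phase for the dimethylcarbamoyl member, -32.2 kcal/mol, and that for the 3-pyridyl member, -32.3 kcal/mol, are about the same. For the geometry calculation itself, the barrier in electronic energy above the separated molecules at B3LYP-D3(BJ)/def2-SVP in the gas phase for the 3-pyridyl member, 16.6 kcal/mol, is higher than that for the dimethylcarbamoyl member, 15.2 kcal/mol.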